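`c1ccc(Cc2cn[c:8]([N:9]=[N+:2]=[N-:3])[n:6]c2)cc1`

I start with the structures. A six-membered ring with two nitrogens carries a benzyl group on the carbon opposite C8. C8 bears the azide group, a chain of three nitrogens: N9 is bonded to C8, N2 to N9, and N3 stands at the open end. N6 is a ring atom, bonded directly to C8. Here is the step as drawn: `c1ccc(Cc2cn[c:8]([N:9]=[N+:2]=[N-:3])[n:6]c2)cc1>>c1ccc(Cc2cn[c:8]3[n:9][n:2][n:3][n:6]3c2)cc1`. The step drawn here, read from left to right, is an azide-tetrazole ring closure.

I read the right side now. It has a five-membered ring fused to the six-membered ring. The benzyl group stands in its place on both sides. One new bond forms, and I can name it: N6-N3.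

I take the saddle point and the minima on both sides as optimised at B3LYP-D3(BJ)/def2-SVP. Every other level here is a single point on those geometries. How high is the barrier? How far does that number differ from level to level? And where do the two sides of the step lie relative to each other? What follows is electronic energy at B3LYP-D3(BJ)/def2-SVP in the gas phase wherever nothing else is named, with each barrier counted from the reactant at its lowest located minimum.

I take the shifts before the barriers. I keep the functional and swap the basis set. What does that do? In electronic energy in the gas phase, the change from B3LYP-D3(BJ)/def2-SVP to B3LYP-D3(BJ)/6-31G(d)//B3LYP-D3(BJ)/def2-SVP lowers the barrier, counted from the reactant at its lowest located minimum, by 2.9 kcal/mol.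

Now I keep the basis set of the geometry's own level and swap the functional. I try two other functionals, one at a time. In electronic energy in the gas phase, the change from B3LYP-D3(BJ)/def2-SVP to PBE0-D3(BJ)/def2-SVP//B3LYP-D3(BJ)/def2-SVP moves the barrier, counted from the reactant at its lowest located minimum, by 0.2 kcal/mol, which counts as about the same. In electronic energy in the gas phase, the change from B3LYP-D3(BJ)/def2-SVP to ωB97X-D/def2-SVP//B3LYP-D3(BJ)/def2-SVP raises the barrier, counted from the reactant at its lowest located minimum, by 1.2 kcal/mol.

Two levels remain, and each differs in both functional and basis set. What do they do? In electronic energy in the gas phase, the change from B3LYP-D3(BJ)/def2-SVP to M06-2X/6-311+G(d,p)//B3LYP-D3(BJ)/def2-SVP raises the barrier, counted from the reactant at its lowest located minimum, by 1.8 kcal/mol. In electronic energy in the gas phase, the change from B3LYP-D3(BJ)/def2-SVP to ωB97M-V/def2-TZVP//B3LYP-D3(BJ)/def2-SVP moves the barrier, counted from the reactant at its lowest located minimum, by 0.8 kcal/mol, which counts as about the same.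

Now I want the barriers themselves, in the same order, starting from the geometry's own level. The calculation finds a barrier in electronic energy above the reactant at its lowest located minimum at B3LYP-D3(BJ)/def2-SVP in the gas phase that comes to 24.6 kcal/mol. I note a barrier in electronic energy above the reactant at its lowest located minimum at B3LYP-D3(BJ)/6-31G(d)//B3LYP-D3(BJ)/def2-SVP in the gas phase that comes to 21.7 kcal/mol. Then I write down a barrier in electronic energy above the reactant at its lowest located minimum at PBE0-D3(BJ)/def2-SVP//B3LYP-D3(BJ)/def2-SVP in the gas phase that comes to 24.8 kcal/mol. Next comes a barrier in electronic energy above the reactant at its lowest located minimum at ωB97X-D/def2-SVP//B3LYP-D3(BJ)/def2-SVP in the gas phase that comes to 25.8 kcal/mol. My page then carries a barrier in electronic energy above the reactant at its lowest located minimum at M06-2X/6-311+G(d,p)//B3LYP-D3(BJ)/def2-SVP in the gas phase that comes to 26.3 kcal/mol. I close the row with a barrier in electronic energy above the reactant at its lowest located minimum at ωB97M-V/def2-TZVP//B3LYP-D3(BJ)/def2-SVP in the gas phase that comes to 23.7 kcal/mol.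

One question is still open: what separates the two sides of the step? I go through the levels once again, in the same order. I begin with a reaction energy in electronic energy between the separate, relaxed molecules of the two sides at B3LYP-D3(BJ)/def2-SVP in the gas phase that comes to 5.3 kcal/mol. I note a reaction energy in electronic energy between the separate, relaxed molecules of the two sides at B3LYP-D3(BJ)/6-31G(d)//B3LYP-D3(BJ)/def2-SVP in the gas phase that comes to 2.0 kcal/mol. Then I write down a reaction energy in electronic energy between the separate, relaxed molecules of the two sides at PBE0-D3(BJ)/def2-SVP//B3LYP-D3(BJ)/def2-SVP in the gas phase that comes to 1.1 kcal/mol. Next comes a reaction energy in electronic energy between the separate, relaxed molecules of the two sides at ωB97X-D/def2-SVP//B3LYP-D3(BJ)/def2-SVP in the gas phase that comes to 1.5 kcal/mol. My page then carries a reaction energy in electronic energy between the separate, relaxed molecules of the two sides at M06-2X/6-311+G(d,p)//B3LYP-D3(BJ)/def2-SVP in the gas phase that comes to 1.7 kcal/mol. I close with a reaction energy in electronic energy between the separate, relaxed molecules of the two sides at ωB97M-V/def2-TZVP//B3LYP-D3(BJ)/def2-SVP in the gas phase that comes to -0.1 kcal/mol.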